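`CC(=O)[N-:4][N+:8](C)=[CH2:3].c1csc([C:7]#[CH:6])c1`

Which bonds between the labelled atoms C3, C7, N4, C6 and N8 have to be made and broken in `CC(=O)[N-:4][N+:8](C)=[CH2:3].c1csc([C:7]#[CH:6])c1>>CC(=O)[N:4]1[N:8](C)[CH2:3][C:7](c2cccs2)=[CH:6]1`?

The step drawn here, read from left to right, is a 1,3-dipolar cycloaddition of an azomethine imine to an alkyne.

Two bonds form: C3-C7 and N4-C6. No bond breaks outright. C3-N8 drops to a single bond, and C7-C6, a triple bond on the left, drops to a double bond. The bond between the two nitrogens stays in place.

What is the molecule that brings C3? It is `[CH2:3]=[N+:8](C)[N-:4]C(C)=O`, a chain of three reacting atoms. C3 is a methylene end, joined by a double bond to N8, and N8 is joined to N4. N8 carries the formal positive charge and a methyl group. N4 carries the formal negative charge and an acetyl group, attached through its carbonyl carbon.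

What does the other molecule bring? `[CH:6]#[C:7]c1cccs1` is a terminal alkyne. C6 is its end carbon and bears one hydrogen. C7 bears a thiophene ring, attached at the ring carbon next to sulfur.

Which ends are joined? C3 is joined to C7, the alkyne carbon with the thiophene ring, and N4 is joined to C6, the alkyne carbon with the hydrogen. No bond to the acetyl group, the methyl group or the thiophene ring changes.

What is new in the product? `CC(=O)[N:4]1[CH:6]=[C:7](c2cccs2)[CH2:3][N:8]1C` holds a new five-membered ring of N4, N8, C3, C7 and C6, and both nitrogens are formally neutral. The double bond of this ring is C7-C6, with the thiophene ring on C7 and the hydrogen on C6. C3 is a ring methylene carbon.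

In this class two molecules meet at the saddle point; level, geometries and harmonic frequencies: B3LYP-D3(BJ)/def2-SVP; ideal gases, 298.15 K, 1 atm each; barriers count from the separated molecules.

A Gibbs free energy of activation adds to the electronic barrier the changes in zero-point energy, thermal enthalpy and, times minus the temperature, entropy.

7.5 kcal/mol in electronic energy, 20.6 kcal/mol in free energy: a correction of +13.1 kcal/mol.

The entropy term alone comes to +12.4 kcal/mol: at the saddle point two molecules move as one unit, and free motion has turned into vibration.

54 reactions of the class are counted: their median correction is +13.2 kcal/mol, and four of five run from +11.7 kcal/mol to +15.0 kcal/mol; here it lies inside that range.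

Adding 13.2 kcal/mol to the electronic barrier of each of these reactions gave the one in free energy to within 1.8 kcal/mol in at least four cases in five: the margin to keep.

For this reaction the sum is 20.7 kcal/mol, the computed barrier 20.6 kcal/mol: a gap of 0.1 kcal/mol, inside the margin.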